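Start with what sits on the reacting atoms in `CC[CH2:6][NH:2][CH2:7][CH2:9]O`. N2 is a secondary amine nitrogen carrying one hydrogen of its own and two carbon chains. On one side is a propyl group, joined through C6, and H6 is one of the hydrogens on C6. On the other side is a hydroxyethyl group: C7 is bonded to N2, C9 is bonded to C7, and the hydroxyl oxygen sits on C9. The whole change is `CC[CH2:6][NH:2][CH2:7][CH2:9]O>>CC/[CH:6]=[NH+:2]\[CH2-:7].O[CH3:9]`. C9-C7 breaks, C6-H6 breaks, and C9-H6 forms. The carbon that bears the hydroxyl group leaves with H6 as methanol, `[CH3:9]O`. What stays is `[CH2-:7]/[NH+:2]=[CH:6]\CC`, drawn with a positive charge on N2, a negative charge on C7 and a double bond from C6 to N2. The hydrogen is handed over within a ring of five reacting atoms: H6, C6, N2, C7 and C9.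

From the structures alone, a forecaster expected a strongly unfavourable fragmentation. It reasoned that the charged fragment has nothing on C7 to steady it apart from the neighbouring nitrogen, and that the cost of cutting a carbon-carbon bond would therefore go largely unrecovered. The transition state should then look like the products and lie late on the path. The forecaster pictured H6 moving as a hydride. It reasoned that C9 could accept the hydride only after taking on positive character, and that this would come from the carbon-carbon bond stretching with its electron pair left on C7. The forecaster thought that the hydroxyl oxygen would support the positive charge on C9. So the carbon-carbon cleavage was expected to change before the new bond from C9 to hydrogen. The hydrogen shift should finish only after a flat stretch near the top, which would give the path two stages. For the barrier, the forecaster guessed a value near the cost of a carbon-carbon bond, which it thought would be partly offset by the forming products.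

Now the path itself, followed from the amino alcohol toward methanol. Two conventions come before any number: the level is B3LYP-D3(BJ)/def2-SVP in the gas phase and the energies are given in electronic energy, unless something else is named; a barrier is counted from the minimum at the reactant end of the path, and bond orders are Wiberg bond orders in the IAO basis.

The place to look at the start is the hydroxyethyl arm and the hydrogen on C6: at 5% of the stretch of the path in which the bonds change the electronic energy at B3LYP-D3(BJ)/def2-SVP in the gas phase is 32.1 kcal/mol above the minimum at the reactant end of the path, with C9-H6 at 2.20 Å (bond order 0.01), C9-C7 at 2.00 Å (0.84), C6-H6 at 1.10 Å (0.93).

Next, where is the top? In the calculation the transition state lies at 73% of the stretch of the path in which the bonds change. On its position: the blind forecast that the transition state would be late does not hold: judged by how far the bond changes have come, the transition state is central.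

How high is it? The path's own summit corresponds to a barrier in electronic energy above the minimum at the reactant end of the path at B3LYP-D3(BJ)/def2-SVP in the gas phase that comes to 80.1 kcal/mol. A single-point energy on the same geometries yields a barrier in electronic energy above the minimum at the reactant end of the path at ωB97M-V/def2-TZVP//B3LYP-D3(BJ)/def2-SVP in the gas phase that comes to 87.4 kcal/mol. As for the height, the blind forecast of 85.0 kcal/mol for the barrier in electronic energy above the minimum at the reactant end of the path at B3LYP-D3(BJ)/def2-SVP in the gas phase came out 4.9 kcal/mol too high.

Do the three bonds go one by one? Regarding the sequence, the blind forecast that C9-C7 would change before C9-H6 along the path has the numbers leaning in its favour: early on the path they put C9-C7 ahead, though not by enough on every measure for a firm call. The forecast that the path would run in two stages does not hold: the path runs in one stage.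

What remains is the far end, where the thing to check is whether the former H6 now belongs to C9 and how C7 stands to C9: at 99% of the stretch of the path in which the bonds change the electronic energy at B3LYP-D3(BJ)/def2-SVP in the gas phase is 59.1 kcal/mol above the minimum at the reactant end of the path, with C9-H6 at 1.11 Å (bond order 0.89), C9-C7 at 2.75 Å (0.04), C6-H6 at 1.89 Å (0.06).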